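I start with what is drawn. One molecule is `Fc1ccc([C:2]#[N+:5][O-:8])cc1`. C2 carries the fluorophenyl ring, N5 sits next to it with the formal positive charge, and O8 is the other end with the formal negative charge. The second molecule is `OC[C:9]#[CH:3]`. C9 carries the hydroxymethyl group. C3 carries only a hydrogen. So each molecule brings two reacting ends. C2 and O8 are one pair, C9 and C3 the other. Two new bonds must form, and a five-membered ring must close.

The pairing can go two ways. I write both down before I go on. One way reads `Fc1ccc([C:2]#[N+:5][O-:8])cc1.OC[C:9]#[CH:3]>>OC[c:9]1[c:2](-c2ccc(F)cc2)[n:5][o:8][cH:3]1`. Here C2-C9 forms and O8-C3 forms, and the product is `OCc1conc1-c1ccc(F)cc1`. I call this the substituted carbon at carbon path. The other way reads `Fc1ccc([C:2]#[N+:5][O-:8])cc1.OC[C:9]#[CH:3]>>OC[c:9]1[o:8][n:5][c:2](-c2ccc(F)cc2)[cH:3]1`. Here C2-C3 forms and O8-C9 forms, and the product is `OC[c:9]1[cH:3][c:2](-c2ccc(F)cc2)[n:5][o:8]1`. I call this the substituted carbon at oxygen path. The atoms are the same in both. Only the partners differ. In each product the fluorophenyl ring stays on C2 and the hydroxymethyl group stays on C9. On the carbon at carbon path those two atoms end up bonded to each other. On the other path C3 is bonded to both of them.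

What would one expect from the structures alone? The forecaster reasoned that C2 meeting C9 would put the fluorophenyl ring and the hydroxymethyl group on neighbouring forming atoms. The forecaster thought that bringing C2 to the bare C3 would avoid that. The forecaster reasoned that the frontier orbital coefficient of the alkyne would be larger on C3. It argued that pairing C3 with C2 would give the better overlap. The forecaster judged that the hydroxymethyl group would perturb too weakly to reverse this. The forecaster expected that the substituted carbon at oxygen path would have the lower barrier. The forecaster guessed a size for the gap as well.

The setting, unless another is named: electronic energy, ωB97M-V/def2-TZVP//B3LYP-D3(BJ)/def2-SVP, the gas phase, with a barrier measured from the separated molecules. The blind forecast that the substituted carbon at oxygen path would have the lower barrier holds: the barrier in electronic energy above the separated molecules at ωB97M-V/def2-TZVP//B3LYP-D3(BJ)/def2-SVP in the gas phase on the substituted carbon at oxygen path, 11.4 kcal/mol, is lower than that on the substituted carbon at carbon path, 14.3 kcal/mol. On the size of that gap, the blind forecast of 2.0 kcal/mol for the gap by which the substituted carbon at oxygen path would lie below the other, both barriers taken in electronic energy above the separated molecules at ωB97M-V/def2-TZVP//B3LYP-D3(BJ)/def2-SVP in the gas phase, came out 0.9 kcal/mol too small, which counts as a hit.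

Now I go to the saddle points, and I fix my terms for them. Charges are IAO charges and bond orders are Wiberg bond orders in the IAO basis, at B3LYP-D3(BJ)/def2-SVP. Both saddle points hold the reacting atoms in a ring of five atoms. I take the substituted carbon at carbon path now. The calculation finds lengths of 2.24 Å for C2-C9 and 2.26 Å for O8-C3 at the transition state of the substituted carbon at carbon path. C2-C9 and O8-C3 are about equally far along at the transition state of the substituted carbon at carbon path. Next I turn to the substituted carbon at oxygen path. Its saddle point has lengths of 2.16 Å for C2-C3 and 2.48 Å for O8-C9 at the transition state of the substituted carbon at oxygen path. Now position along the path. The transition state is early in both paths.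

I set the two barriers side by side once more. The barrier in electronic energy above the separated molecules at ωB97M-V/def2-TZVP//B3LYP-D3(BJ)/def2-SVP in the gas phase of the substituted carbon at oxygen path lies 2.9 kcal/mol below that of the substituted carbon at carbon path. The substituted carbon at oxygen path is favoured over the substituted carbon at carbon path, of the paths computed. A second pair of barriers is on hand. The barrier in electronic energy above the separated molecules at B3LYP-D3(BJ)/def2-SVP in the gas phase on the substituted carbon at carbon path, 10.5 kcal/mol, is higher than that on the substituted carbon at oxygen path, 6.0 kcal/mol.

What about the ends of the paths? I write down a reaction energy of -85.3 kcal/mol in electronic energy between the separate, relaxed molecules of the two sides at ωB97M-V/def2-TZVP//B3LYP-D3(BJ)/def2-SVP in the gas phase on the substituted carbon at carbon path. Beside it stands a reaction energy of -86.3 kcal/mol in electronic energy between the separate, relaxed molecules of the two sides at ωB97M-V/def2-TZVP//B3LYP-D3(BJ)/def2-SVP in the gas phase on the substituted carbon at oxygen path.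

Now the atoms at the saddle points. I begin on the alkyne side. The optimised structure on the substituted carbon at carbon path has a charge of -0.18 e on C3 at the transition state of the substituted carbon at carbon path and a charge of -0.09 e on C9. The substituted carbon at oxygen path carries a charge of -0.25 e on C3 at the transition state of the substituted carbon at oxygen path and a charge of 0.01 e on C9. Now C2. The charge on C2 at the transition state of the substituted carbon at oxygen path, 0.05 e, is more positive than that at the transition state of the substituted carbon at carbon path, 0.02 e. Then O8. The charge on O8 at the transition state of the substituted carbon at carbon path, -0.30 e, is more positive than that at the transition state of the substituted carbon at oxygen path, -0.34 e. One question remains. Does the charge on O8 at the transition state go along with the barrier here? In this pair the lower barrier in electronic energy above the separated molecules at ωB97M-V/def2-TZVP//B3LYP-D3(BJ)/def2-SVP in the gas phase goes with the more negative charge on O8 at the transition state.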